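`[CH:2]#[N+:6][O-:4].COC(=O)[C:8](Cl)=[CH2:1]`

Two bonds have to be made in this step: C2-C8 forms and O4-C1 forms. No bond of the drawn structures is broken outright. C2-N6, drawn triple in `[CH:2]#[N+:6][O-:4]`, appears as a double bond in the product, and C8-C1, the double bond of `COC(=O)[C:8](Cl)=[CH2:1]`, drops to a single bond. In the alkene, C8 carries both the chlorine atom and the methyl ester group, while C1 is the unsubstituted methylene end. In the other molecule, C2 bears one hydrogen and O4 the formal negative charge, with N6, formally positive, between them. Joining C2 to C8 and O4 to C1 closes the ring drawn in `COC(=O)[C@@:8]1(Cl)[CH:2]=[N:6][O:4][CH2:1]1`, in which C8 has become a stereocentre with four different neighbours.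

At the saddle point the reacting atoms form a ring of five atoms, and the ester carbonyl group is s-cis to the reacting C8-C1 double bond. This saddle point and the minima on both sides were optimised at B3LYP-D3(BJ)/def2-SVP; all other levels discussed below are single points on those geometries.

What remains open is a matter of size. How high is the barrier of this step, and how much energy is set free once the ring has closed? How does each number differ when the level named beside it is another one? A convention is needed here: barriers are counted from the separated molecules; unless something else is named they are given in electronic energy, in the gas phase, at B3LYP-D3(BJ)/def2-SVP.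

The optimisation level itself yields a barrier in electronic energy above the separated molecules at B3LYP-D3(BJ)/def2-SVP in the gas phase that comes to 11.2 kcal/mol. For the ring closure as a whole, the same treatment returns a -39.9 kcal/mol reaction energy in electronic energy between the separate, relaxed molecules of the two sides at B3LYP-D3(BJ)/def2-SVP in the gas phase.

The next level keeps the name of the density functional and has a different basis set of double-zeta kind. Here the calculation finds a barrier in electronic energy above the separated molecules at B3LYP-D3(BJ)/6-31G(d)//B3LYP-D3(BJ)/def2-SVP in the gas phase that comes to 9.3 kcal/mol. As a difference, set against B3LYP-D3(BJ)/def2-SVP, B3LYP-D3(BJ)/6-31G(d)//B3LYP-D3(BJ)/def2-SVP lowers the barrier, counted from the separated molecules, by 2.0 kcal/mol, both in electronic energy in the gas phase. Beside it stands a -44.5 kcal/mol reaction energy in electronic energy between the separate, relaxed molecules of the two sides at B3LYP-D3(BJ)/6-31G(d)//B3LYP-D3(BJ)/def2-SVP in the gas phase.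

A triple-zeta basis set comes third. The single points deliver a barrier in electronic energy above the separated molecules at B3LYP-D3(BJ)/def2-TZVP//B3LYP-D3(BJ)/def2-SVP in the gas phase that comes to 13.7 kcal/mol. In terms of the shift, set against B3LYP-D3(BJ)/def2-SVP, B3LYP-D3(BJ)/def2-TZVP//B3LYP-D3(BJ)/def2-SVP raises the barrier, counted from the separated molecules, by 2.5 kcal/mol, both in electronic energy in the gas phase. The product side is described by a -36.3 kcal/mol reaction energy in electronic energy between the separate, relaxed molecules of the two sides at B3LYP-D3(BJ)/def2-TZVP//B3LYP-D3(BJ)/def2-SVP in the gas phase.

The fourth level is the only one whose name differs in both parts from that of the optimisation. For the saddle point it produces a barrier in electronic energy above the separated molecules at ωB97M-V/def2-TZVP//B3LYP-D3(BJ)/def2-SVP in the gas phase that comes to 15.2 kcal/mol. Its companion value is a -45.3 kcal/mol reaction energy in electronic energy between the separate, relaxed molecules of the two sides at ωB97M-V/def2-TZVP//B3LYP-D3(BJ)/def2-SVP in the gas phase. For the barrier, set against B3LYP-D3(BJ)/def2-SVP, ωB97M-V/def2-TZVP//B3LYP-D3(BJ)/def2-SVP raises the barrier, counted from the separated molecules, by 4.0 kcal/mol, both in electronic energy in the gas phase.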